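How high is the barrier of the step `CC(=O)/[CH:9]=[N+:8](/C)[O-:3].C[C:5]#[C:6]C(F)(F)F>>CC(=O)[C@@H:9]1[N:8](C)[O:3][C:5](C)=[C:6]1C(F)(F)F`, how does this step stand among the steps of its class, and what is to be allowed for on a next one? The step drawn here, read from left to right, is a 1,3-dipolar cycloaddition of a nitrone to an alkyne. The nitrone carries an acetyl group and a hydrogen on its carbon C9. Its nitrogen N8 bears a methyl group and a formal positive charge, and O3, bonded to N8, bears a formal negative charge. The alkyne has a methyl group on C5 and a trifluoromethyl group on C6. Two bonds form: C9-C6 joins the nitrone carbon to the alkyne carbon with the trifluoromethyl group, and O3-C5 joins the nitrone oxygen to the alkyne carbon with the methyl group. C9-N8 drops to a single bond, and C6-C5 becomes a double bond. The product is new in its five-membered ring, closed through C9-C6 and O3-C5, and N8 and O3 carry no formal charge in it. C9 is now a stereocentre, bearing the acetyl group, a hydrogen, N8 and C6. Geometries from B3LYP-D3(BJ)/def2-SVP; on them electronic energies in the gas phase, barriers from the complex of the two partners. The barrier of this step: 15.2 kcal/mol at B3LYP-D3(BJ)/def2-SVP; 17.0 kcal/mol at B3LYP-D3(BJ)/def2-TZVP; the move, +1.8 kcal/mol. In its class 55 steps are computed alike, median move +1.9 kcal/mol; between +1.3 kcal/mol and +2.7 kcal/mol fall eight of ten moves: this step lies inside that span. For a next step computed alike expect the barrier at B3LYP-D3(BJ)/def2-TZVP within 0.8 kcal/mol of its barrier at B3LYP-D3(BJ)/def2-SVP plus the class's median: of the steps counted, eight of ten or more bear that out. If nothing is added, this step's barrier at B3LYP-D3(BJ)/def2-SVP is 1.8 kcal/mol off the one at B3LYP-D3(BJ)/def2-TZVP; after the median is added the sum, 17.1 kcal/mol, stands 0.1 kcal/mol away, within the allowance. This step is itself among the 55 steps counted.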